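Bonds to settle in `CS[C:5]([O:9][CH2:4][CH:1]=[CH2:8])=[S:3]>>CS[C:5](=[O:9])[S:3][CH2:8][CH:1]=[CH2:4]`: S3-C8 has to be made and O9-C4 has to be broken. The step drawn here, read from left to right, is a [3,3] rearrangement of an O-allylic thiono compound to the S-allylic thiolo compound, drawn as one step. Left side: a dithiocarbonate, with C5 at its centre. C5 carries S3 by a double bond, O9 by a single bond, and a methylsulfanyl group. O9 holds the allyl chain at its methylene carbon C4; C1 carries one hydrogen, and C8 is the methylene end, double-bonded to C1. Right side: an isomeric dithiocarbonate, with the allyl chain on S3 at C8. C5-O9 rises to a double bond and S3-C5 drops to a single bond. In the chain, C1-C8 drops to a single bond and C4-C1 rises to a double bond, leaving C4 as the methylene end. Product C5 carries two sulfurs by single bonds, and O9 is its carbonyl oxygen. By reaction energy is meant the difference between the reactant and the product, each at its lowest located minimum; electronic energies in the gas phase are used throughout; the geometries come from B3LYP-D3(BJ)/def2-SVP and stay the same at both levels. From M06-2X/def2-TZVP to ωB97M-V/def2-TZVP this step's reaction energy goes from -17.1 kcal/mol to -18.9 kcal/mol; the shift is -1.8 kcal/mol. Within the class, over 344 counted steps, the shift has its median at -1.4 kcal/mol; -1.8 kcal/mol to -1.1 kcal/mol holds eight of ten; this step is among those counted and lies at the lower end of that span. With a further step of this class in hand, its reaction energy at M06-2X/def2-TZVP less 1.4 kcal/mol stands for the one at ωB97M-V/def2-TZVP; 0.4 kcal/mol is the margin, as far as that span reaches from the median; that margin is on the change of level alone. This step by the rule: -17.1 kcal/mol less 1.4 kcal/mol comes to -18.5 kcal/mol, where ωB97M-V/def2-TZVP gives -18.9 kcal/mol, a gap of 0.4 kcal/mol, inside the margin.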